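Here is the step on our board: `[Pd+:3]<-1([CH2:2][CH2:4]c2cc3nc(n(c3cc2Cl)C)CCC2CCCCC2)<-[P:1](CC[P:6]1(C(C)C)C(C)C)(C(C)C)C(C)C>>[PdH+:3]<-1<-2(<-[CH:4](=[CH2:2]2)c2c(Cl)cc3n(C)c(CCC4CCCCC4)nc3c2)<-[P:6](C(C)C)(C(C)C)CC[P:1]1(C(C)C)C(C)C`. We begin at the cyclohexane ring, follow the alkyl chain into the benzimidazole with its methyl on nitrogen, cross the benzene ring past its chlorine, and arrive at C4, which is bonded to C2, and C2 is bonded to Pd3. The step is the loss of a beta hydrogen from a cationic palladium alkyl to the metal. An arrow marks a ligand atom that lends electrons to the metal, and arrows from neighbouring carbons stand for one side-on hold. The neural network potential OrbMol v2 provided both geometries and energies. In the starting complex Pd3 holds bis(diisopropylphosphino)ethane. It is not drawn, but at the start H4 and C4 are already held by Pd3, an agostic contact. The system carries a single positive charge, and the counterion was left out. As drawn, Pd3-H4 forms, and C4-H4 breaks; C4 joins Pd3 as part of the bound alkene.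

Given the structures, the kind of step and a remark on the starting form, and no number, the forecaster judged the start already a tight side-on complex, with C4-H4 leaning into the open site of an electron-poor metal and H4 partly transferred, and reasoned that little reorganisation remained and the barrier was small. It reckoned that the donating diphosphine enriched the metal and helped the hydride form, but that a hydride forced to sit opposite a phosphorus paid for this at the saddle and in the product. It judged that the rigid chelate left the alkene little turning to do while C2 and C4 stayed held side-on. It took C4 as benzylic, with the aryl ring easing the barrier by stabilising the developing alkene and accepting positive charge, and the ortho chlorine taking a little of that back through twist and mild withdrawal. The benzimidazole tail it dismissed as a spectator. It placed the hydride product slightly above the agostic start, reasoning that the agostic form won at cationic centres of this kind, and it pictured a late saddle, with Pd3-H4 almost a full hydride bond and C4-H4 largely broken.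

Now we turn to the calculation. OrbMol v2 approximates ωB97M-V/def2-TZVPD; a small network taught at that level on similar steps corrected the electronic energies. Zero-point energy is missing from the electronic energies, and a hydrogen moves in this step. The zero is the starting form, in gas-phase electronic energy. We land on a 2.6 kcal/mol barrier. A single initial conformer lies behind the barrier. For the barrier the forecast came to 5.0 kcal/mol, 2.4 kcal/mol too high. Counted from the start, the final form is 1.2 kcal/mol lower, and on end minus start the forecaster offered 3.0 kcal/mol, which is 4.2 kcal/mol too high. One barrier of the step, forward or back, is near the error of the method.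

How far along is H4 at the top? At the outset C4-H4 is 1.21 Å, at the top 1.66 Å, and the guess of 1.55 Å for C4-H4 at the transition state turned out 0.11 Å too short. Pd3-H4 is 1.60 Å at the top and 1.57 Å at the finish, and the guess of 1.60 Å for Pd3-H4 at the transition state met the computed value. What does the carbon frame do meanwhile? Pd3-C4 is 2.30 Å at the outset and 2.26 Å at the top. At the outset Pd3-C2 is 2.05 Å, at the top 2.14 Å, at the finish 2.30 Å. C2-C4 stands at 1.41 Å at the top, against 1.49 Å at the outset and 1.37 Å at the finish. And what do the phosphorus atoms do? Pd3-P1 is 2.34 Å at the outset, 2.29 Å at the top and 2.24 Å at the finish, while Pd3-P6 is 2.25 Å at the outset, 2.32 Å at the top and 2.37 Å at the finish. The angle C2-Pd3-P6 reads 100° at the top, against 100° at the outset and 94° at the finish. At the start C2 stands across Pd3 from P1, at the end the former H4 from P6; forms with the ligands rearranged were not computed. Only this one step of the cycle was computed.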